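`C1CC([CH2:3][N+:8]#[C-:1])C1`

Student: How far does the barrier for turning this isocyanide into the nitrile depend on the level at which it is quoted?

Begin with the bonds. C3-C1 forms and C3-N8 breaks, and these two changes make up the whole step. In the reactant `C1CC([CH2:3][N+:8]#[C-:1])C1` the methylene carbon C3 hangs on a four-membered carbon ring and is bonded to N8, which bears the formal positive charge; the terminal carbon C1 bears the formal negative charge. In the product `C1CC([CH2:3][C:1]#[N:8])C1` the same methylene carbon is bonded to C1, and N8 has become the terminal atom of the cyano group. The ring and the triple bond are drawn the same on both sides, so the methylene group simply changes its partner within the two-atom unit.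

What does that migration cost, and what does it give back? Before any energy, the convention: the level is B3LYP-D3(BJ)/def2-SVP in the gas phase and the energies are given in electronic energy, unless something else is named; a barrier is counted from the reactant at its lowest located minimum. The saddle point and the minima on both sides were optimised there, and every other level named below is a single point on those geometries. At the geometry's own level the calculation finds a barrier of 43.6 kcal/mol in electronic energy above the reactant at its lowest located minimum at B3LYP-D3(BJ)/def2-SVP in the gas phase. For the step as a whole it yields a reaction energy of -19.9 kcal/mol in electronic energy between the separate, relaxed molecules of the two sides at B3LYP-D3(BJ)/def2-SVP in the gas phase.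

Now your question: what do the other levels say of the same saddle point? Take them by name, starting with the two that share part of their name with the geometry's level. One of them gives a barrier of 39.8 kcal/mol in electronic energy above the reactant at its lowest located minimum at B3LYP/6-31G(d)//B3LYP-D3(BJ)/def2-SVP in the gas phase. As for the shift, set against B3LYP-D3(BJ)/def2-SVP, B3LYP/6-31G(d)//B3LYP-D3(BJ)/def2-SVP lowers the barrier, counted from the reactant at its lowest located minimum, by 3.8 kcal/mol, both in electronic energy in the gas phase. Next, keeping the name of the geometry's level but changing the basis set, comes a barrier of 39.8 kcal/mol in electronic energy above the reactant at its lowest located minimum at B3LYP-D3(BJ)/def2-TZVP//B3LYP-D3(BJ)/def2-SVP in the gas phase. Here set against B3LYP-D3(BJ)/def2-SVP, B3LYP-D3(BJ)/def2-TZVP//B3LYP-D3(BJ)/def2-SVP lowers the barrier, counted from the reactant at its lowest located minimum, by 3.8 kcal/mol, both in electronic energy in the gas phase.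

Then come the two remaining levels. With one of them the migration has a barrier of 40.1 kcal/mol in electronic energy above the reactant at its lowest located minimum at ωB97X-D/def2-TZVP//B3LYP-D3(BJ)/def2-SVP in the gas phase, and set against B3LYP-D3(BJ)/def2-SVP, ωB97X-D/def2-TZVP//B3LYP-D3(BJ)/def2-SVP lowers the barrier, counted from the reactant at its lowest located minimum, by 3.4 kcal/mol, both in electronic energy in the gas phase. With the other, the migration has a barrier of 38.5 kcal/mol in electronic energy above the reactant at its lowest located minimum at M06-2X/6-311+G(d,p)//B3LYP-D3(BJ)/def2-SVP in the gas phase. For this last one, set against B3LYP-D3(BJ)/def2-SVP, M06-2X/6-311+G(d,p)//B3LYP-D3(BJ)/def2-SVP lowers the barrier, counted from the reactant at its lowest located minimum, by 5.1 kcal/mol, both in electronic energy in the gas phase.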